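In `C[Si](C)(C)C[C@H:1]1[CH:9]=[CH:5][CH2:8][C:3](=O)[O:4]1>>C[Si](C)(C)C/[CH:1]=[CH:9]\[CH:5]=[CH2:8].O=[C:3]=[O:4]` two bonds have to break, C8-C3 and C1-O4, and no bond has to be made between atoms that are apart in the reactant. As drawn, from left to right, this step is a retro-hetero-Diels-Alder loss of carbon dioxide from a 3,6-dihydro-2-pyranone to a diene. The reactant is a cyclic ester whose six-membered ring runs from C1 through C9, C5, C8, C3 and O4 back to C1. C3 is the carbonyl carbon of the ester group and carries the exocyclic oxygen, and O4 is the ring oxygen. C1 is a stereocentre bearing one hydrogen and a trimethylsilylmethyl group. C8 is a ring methylene, while C9 and C5 each carry one hydrogen and share the ring double bond. Loss of C8-C3 makes C8 the methylene end of the diene, and C8-C5 rises to a double bond. C1-O4 is lost, and C9-C1 rises to a double bond, with the trimethylsilylmethyl group and C5 on the same side of it. C5-C9 drops to a single bond. O4-C3 rises to a double bond, and C3 leaves with its two oxygens as carbon dioxide. Each barrier stands above the reactant at its lowest located minimum; a solvent model enters by single points alone, on the geometries optimised in the gas phase; one level serves throughout, B3LYP-D3(BJ)/def2-SVP, and the energies are electronic. The barrier of this step is 39.3 kcal/mol in the gas phase, 35.6 kcal/mol in a conductor-like polarizable continuum model of acetonitrile, a shift of -3.7 kcal/mol with the change of medium. With 493 steps of this class counted, the shift of the barrier has -2.4 kcal/mol as its median and -4.2 kcal/mol to -0.8 kcal/mol as the span of eight in ten; this step is one of the counted; it lies within that span. With a further step of the class in view, take 2.4 kcal/mol off the value in the gas phase, and the result estimates that step's barrier in the conductor-like model of acetonitrile, the margin being 1.8 kcal/mol, the farthest that the span runs from its median; the margin is as wide as the shift scatters in the class and says nothing of a model's accuracy; with 1.8 kcal/mol of margin on 2.4 kcal/mol, eight cases of ten share the sign of the shift, while its size runs from -4.2 kcal/mol to -0.8 kcal/mol. Worked through for this step, 39.3 kcal/mol less 2.4 kcal/mol equals 36.9 kcal/mol, while the conductor-like model of acetonitrile gives 35.6 kcal/mol; the gap, 1.3 kcal/mol, lies inside the margin; without the 2.4 kcal/mol of the rule the gap is 3.7 kcal/mol.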